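Let us put the step on the board: `C[C:4](O)([CH3:6])[CH2:8][O:7]O>>C[C@@:4](O)([O:7]O)[CH2:8][CH3:6]`. The forecaster pictured a double shift in one concerted event, with two groups trading places across two neighbouring carbons.

Before we follow that thought, we read the drawing carefully. On the left, C4 carries the hydroxyl group, two methyl groups and the methylene carbon C8, and one of those methyl carbons is C6. C8 carries O7, the inner oxygen of the hydroperoxy group. On the right, C4 carries the hydroxyl group, one methyl group, C8 and O7, while C6 is now attached to C8, which gives an ethyl group. C4 and C8 stay joined on both sides of the arrow. C4-C6 and C8-O7 break; C8-C6 and C4-O7 form. At the transition state the reacting atoms make a ring of four atoms.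

Now we take the forecaster's reasoning, piece by piece. The forecaster argued that this kind of exchange should be expensive. It reasoned that the migrating groups would pass each other with poor orbital overlap and that the four-membered geometry would cost energy as well. It thought that the methyl group would have essentially no ability to stabilize partial charge. The hydroxyl group on C4 should help a little by donating into the developing electron deficiency at C4, and the peroxy oxygen should be a reasonably good migrating group. Neither effect should remove the cost of breaking a strong carbon-carbon bond in concert with a carbon-oxygen bond. The forecaster reasoned that the step trades one carbon-carbon bond for another and one carbon-oxygen bond for another. It concluded that the transition state should lie roughly midway between the two ends. It reasoned that the methyl migration would be slightly further along in distance than the oxygen migration, and it expected C4-C6 to end up the longer of the two bonds at C4.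

With that on the board, we turn to the calculation, and we take the climb first. Energies are given in electronic energy at ωB97M-V/def2-TZVP//B3LYP-D3(BJ)/def2-SVP in the gas phase, unless something else is named, and a barrier is counted from the minimum at the reactant end of the path. The calculation arrives at a 90.5 kcal/mol barrier in electronic energy above the minimum at the reactant end of the path at ωB97M-V/def2-TZVP//B3LYP-D3(BJ)/def2-SVP in the gas phase. The blind forecast of 58.0 kcal/mol for the barrier in electronic energy above the minimum at the reactant end of the path at ωB97M-V/def2-TZVP//B3LYP-D3(BJ)/def2-SVP in the gas phase lies 32.5 kcal/mol under the calculated value. For the step as a whole we write down a -8.4 kcal/mol reaction energy in electronic energy between the minima at the two ends of the path at ωB97M-V/def2-TZVP//B3LYP-D3(BJ)/def2-SVP in the gas phase.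

Next we draw in the lengths. We begin on the reactant side, with the two bonds that must go, where the optimised structure has a C4-C6 distance of 1.53 Å at the reactant end of the path and a C8-O7 distance of 1.41 Å. Taking C4-C6 to the transition state, we come to a C4-C6 distance of 2.20 Å at the transition state. The forecast of 2.08 Å for C4-C6 is 0.12 Å shorter than the calculated value and counts as a hit. For C4-O7 we anchor ourselves at the other end of the path, with a C4-O7 distance of 1.45 Å at the product end of the path. Back at the transition state, the computed geometry has a C4-O7 distance of 2.37 Å at the transition state. The forecast of 2.00 Å for C4-O7 is 0.37 Å shorter than the calculated value. The guess that C4-C6 would be the longer of the two bonds at C4 does not hold: at the transition state C4-O7 is the longer. The new bond on C8 ends with a C8-C6 distance of 1.53 Å at the product end of the path. The C8 side of the ring at the transition state shows a C8-C6 distance of 2.01 Å at the transition state and a C8-O7 distance of 2.01 Å.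

Lengths alone leave us with one question: how much bonding remains in this ring? For that we need a convention: by bond order is meant the Wiberg bond order in the IAO basis, by charge the IAO charge, at B3LYP-D3(BJ)/def2-SVP. On the two breaking bonds, the bond order of C4-C6 at the transition state, 0.30, and that of C8-O7, 0.31, are about the same. On the two forming bonds, the bond order of C8-C6 at the transition state, 0.45, is larger than that of C4-O7, 0.13. C4-C6 has made 70% of its change in bond order at the transition state, and C8-O7 has made 70% of its change in bond order. C8-C6 has made 44% of its change in bond order, and C4-O7 has made 11% of its change in bond order. Along the path C4-C6 changes before C4-O7, and along the path C8-O7 changes before C4-O7. The path runs in one stage. On average the four forming and breaking bonds stand at 49% of their change in bond order at the transition state. The blind forecast that the transition state would be central holds: the transition state is central.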